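Exam question: follow the reaction `C[C:7]#[N+:5][CH2-:9].N#CC[C:6]1=[CH:3]CCCC1>>C[C:7]1=[N:5][CH2:9][C@:6]2(CC#N)CCCC[C@H:3]12` along its path from the reactant end to the product end, and state how high its barrier is, where its transition state lies and in what order its bonds change.

Answer: at the reactant end the structures are those on the left of the arrow, and neither new bond exists. One partner is `C[C:7]#[N+:5][CH2-:9]`. In it C7 bears a methyl group and is joined by a triple bond to N5, which carries the formal positive charge; N5 is also joined to C9, a methylene end with the formal negative charge. The other partner, `N#CC[C:6]1=[CH:3]CCCC1`, is built on a six-membered ring. In that ring C6 and C3 share the double bond; C6 bears the cyanomethyl group and C3 a hydrogen.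

The step drawn here, read from left to right, is a 1,3-dipolar cycloaddition of a nitrile ylide to an alkene.

Read from the drawing, two bonds form, C7-C3 and C9-C6, C7-N5 drops to a double bond, and C3-C6 drops to a single bond. The new ring runs through C7, N5, C9, C6 and C3. The product `C[C:7]1=[N:5][CH2:9][C@:6]2(CC#N)CCCC[C@H:3]12` holds a five-membered ring fused to the six-membered ring. C6 keeps its cyanomethyl group and C3 its hydrogen.

Two conventions apply from here on. The level is B3LYP-D3(BJ)/def2-SVP in the gas phase, the energies are given in electronic energy and a barrier is counted from the complex of the two partners, unless something else is named. Bond orders are Wiberg bond orders in the IAO basis.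

The atoms to look at are C7 and C3, then C9 and C6. 1% of the way along the stretch of the path in which the bonds change, the electronic energy at B3LYP-D3(BJ)/def2-SVP in the gas phase lies 7.4 kcal/mol above the complex of the two partners; C7-C3 measures 2.68 Å (bond order 0.06), C9-C6 measures 2.97 Å (0.05).

Where does the transition state lie? The transition state is reached at 37% of the stretch of the path in which the bonds change.

How high is the barrier? The calculation gives a barrier that comes to 12.6 kcal/mol above the complex of the two partners, in electronic energy at B3LYP-D3(BJ)/def2-SVP in the gas phase. Beside it, the same path has a barrier that comes to 13.9 kcal/mol above the complex of the two partners, in electronic energy at ωB97M-V/def2-TZVP//B3LYP-D3(BJ)/def2-SVP in the gas phase.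

How far have the bond changes come at that saddle point? Judged by how far the bond changes have come at the transition state, 25% on average (under 40% early, over 60% late), the transition state is early; the per cent of the stretch says where it lies on the way, which is another measure.

Which of the two new bonds has come further there? At the transition state, C7-C3 and C9-C6 are about equally far along.

And along the path, do C7-C3 and C9-C6 change together or one after the other? Along the path C7-C3 and C9-C6 change together. Along the path the bonds change in one stage.

The bonds to look at next are C7-C3 and C9-C6. 96% of the way along the stretch of the path in which the bonds change, the electronic energy at B3LYP-D3(BJ)/def2-SVP in the gas phase lies 40.2 kcal/mol below the complex of the two partners; C7-C3 measures 1.73 Å (bond order 0.91), C9-C6 measures 1.73 Å (0.90). The path goes on beyond the point at 96% of that stretch: the energy there is still 20.2 kcal/mol above the minimum at the product end of the path. The calculation finds a reaction energy of -60.4 kcal/mol between the minima at the two ends of the path, in electronic energy at B3LYP-D3(BJ)/def2-SVP in the gas phase. On the same geometries the more reliable ωB97M-V/def2-TZVP gives this step a reaction energy of -69.4 kcal/mol.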